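What would strike the forecaster on seeing these structures? I put them down: `C([N:5](CC1C(c2ccccc2C(=O)C=1O)=O)CCCCl)CC[CH2:1][Br:2]>>O=C1c2ccccc2C(C(=C1C[N+:5]1(CCCCl)[CH2:1]CCC1)O)=O.[Br-:2]`. As drawn, the step is a displacement of bromide by an amine of the same chain, which closes a ring. I read the drawing. N5 carries three carbon groups. One of them is a four-carbon chain, and that chain ends in C1 with Br2 on it. The product carries a five-membered ring. The reactant is neutral. The products are a cation and a bromide anion. N5-C1 forms. C1-Br2 breaks.

The forecaster reasoned that N5 should come at C1 from the back. It judged that bromide should leave readily from a primary carbon. The forecaster thought the nitrogen a somewhat weaker nucleophile, with the hydroxyquinone ring one carbon away. In the gas phase nothing would ease the separating charges, so the forecaster expected that to weigh on the barrier. It pictured a late transition state. The forecaster assumed that the short tether would bend the angle at C1 away from linear. It reasoned that bromide would stay in contact with the new ammonium centre, and it concluded that this would keep the energy below that of full charge separation. The forecaster inferred that C1-Br2 should be strongly stretched at the transition state. N5-C1 should be fairly short there, and it should stay clearly longer than in the product.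

I commit to that reading and turn to the calculation. OrbMol v2 (a neural network potential) produced both energies and geometries. Barriers start from the starting minimum, as gas-phase electronic energy.

How high is the step? The computation finds a 25.4 kcal/mol barrier. The blind guess of 21.0 kcal/mol for the barrier came out 4.4 kcal/mol too low. I write down a 1.8 kcal/mol reaction energy, from one end of the path to the other, with the products together as an ion pair. The barrier comes from a single starting conformer.

Now the geometry, one bond at a time. The Wiberg bond orders come from GFN2-xTB.

I take the breaking bond. I begin with C1-Br2 measuring 1.95 Å at the reactant end. I note a bond order of 0.44 for C1-Br2 at the saddle point. Next I take C1-Br2 at 2.53 Å at the saddle. The guess of 2.52 Å for C1-Br2 came out 0.01 Å too short.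

I take the new bond. I note a bond order of 0.41 for N5-C1. In the computed structures I read N5-C1 at 1.52 Å at the end of the path. Beside it I set N5-C1 at 1.99 Å in the transition structure. The guess of 2.08 Å for N5-C1 was 0.09 Å too long. The potential was fitted to ωB97M-V/def2-TZVPD. The reaction energy is uphill only because nothing solvates the ions in the gas phase: in a polar solvent such a ring closure runs downhill, to the ammonium salt.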